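`CC(=O)c1ccc([Se@:2]([CH2:6][CH3:8])=[O:4])cc1`

Three groups sit on Se2 in `[CH3:8][CH2:6][Se@:2](=[O:4])c1ccc(C(C)=O)cc1`: the oxygen O4, drawn with a double bond to selenium; an ethyl group, joined through its methylene carbon C6; and a benzene ring of six carbons, which carries an acetyl group para to selenium. Selenium is drawn with a defined configuration. Next to C6 stands C8, the methyl end of the ethyl group, and H8 is one of its three hydrogens. The reaction, with labels on the reacting atoms, is `CC(=O)c1ccc([Se@:2]([CH2:6][CH3:8])=[O:4])cc1>>[CH2:8]=[CH2:6].CC(=O)c1ccc([Se:2][OH:4])cc1`. The step drawn here, read from left to right, is a selenoxide syn elimination.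

Which atoms take part? The labels fall on Se2, O4, C6 and C8; H8 takes part as well. The benzene ring and the acetyl group stand unchanged on both sides of the arrow, and no formal charge is drawn on any atom on either side. One molecule stands on the left and two on the right.

What becomes of the ethyl group? The C6-Se2 bond breaks, and the H8-C8 bond breaks as well. C8-C6 rises to a double bond, which gives ethene, `[CH2:8]=[CH2:6]`, with two hydrogens on C8 and two on C6.

Where does H8 end up? The H8-O4 bond forms, on the oxygen that stays on selenium. That leaves the selenenic acid `CC(=O)c1ccc([Se:2][OH:4])cc1`, in which Se2 now bears just two groups, the ring and O4, and O4 is drawn with a single bond to selenium and carries the former H8.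

Counted from the reactant at its lowest located minimum: electronic energies, gas phase, geometries from B3LYP-D3(BJ)/def2-SVP throughout. Between B3LYP-D3(BJ)/def2-SVP and ωB97M-V/def2-TZVP this step's barrier moves by +7.8 kcal/mol: from 18.6 kcal/mol to 26.4 kcal/mol. That move has a median of +7.7 kcal/mol in its class (62 steps computed alike) and runs from +6.2 kcal/mol to +9.2 kcal/mol in eight of ten: this step lies inside that span. In eight of ten or more of these steps the class's median, added to the barrier at B3LYP-D3(BJ)/def2-SVP, gave the barrier at ωB97M-V/def2-TZVP to within 1.5 kcal/mol: on a next step of the class computed alike allow for that much. For this step too the sum came within the allowance: 26.3 kcal/mol, 0.1 kcal/mol from its barrier at ωB97M-V/def2-TZVP; taken as it is, the barrier at B3LYP-D3(BJ)/def2-SVP misses that at ωB97M-V/def2-TZVP by 7.8 kcal/mol; this step is itself among the 62 steps counted.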